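Bonds to make and bonds to break come straight off the drawing `CC(C)(c1ccc(Cl)cc1)[C:5]#[CH:3].Cl[B:4](Cl)[Cl:9]>>CC(C)(c1ccc(Cl)cc1)/[C:5](=[CH:3]/[Cl:9])[B:4](Cl)Cl`: C5-B4 and C3-Cl9 are made, and B4-Cl9 is broken. As drawn, from left to right, this step is a haloboration of an alkyne, boron and the halogen adding to one side over four centres. Two separate molecules stand on the left. The first is a terminal alkyne whose inner carbon, C5, carries a tertiary alkyl group made up of a quaternary carbon, two methyl groups and a para-chlorophenyl ring. Its end carbon, C3, carries a hydrogen, and C3 and C5 share the triple bond. The second molecule is boron trichloride, a single boron atom, B4, with three chlorines, of which the labelled one is Cl9. One molecule stands on the right, an alkenyl dichloroborane, and every atom of the two molecules on the left appears in it. C5-C3 is a double bond there. Boron sits on C5, the carbon bearing the tertiary alkyl group, and Cl9 sits on C3, the carbon bearing the hydrogen. On the left, boron has three bonds, all of them to chlorine; on the right, it has three bonds, two to chlorine and one to carbon. Across the double bond, as drawn, Cl9 stands cis to B4 and trans to the tertiary alkyl group. Energies, geometries and harmonic frequencies alike come from B3LYP-D3(BJ)/def2-SVP, gas phase; both reaction energies are differences between the separate, relaxed molecules of the two sides, product side less reactant side; throughout this class two molecules become one. The electronic reaction energy of this step, -20.2 kcal/mol, becomes -17.5 kcal/mol with zero-point energy: the correction amounts to +2.7 kcal/mol. Joining two molecules into one turns part of their free motion into vibrations; each vibration holds zero-point energy even at absolute zero, and the product side carries more of that energy: the surplus is the correction. Class aside, over 30,156 computed steps in which two molecules become one, none larger than 28 non-hydrogen atoms, the median correction is +4.5 kcal/mol, four in five from +3.4 kcal/mol to +5.6 kcal/mol; for a similar step of a class not counted here the rule by the count of molecules says: add 4.5 kcal/mol to its electronic reaction energy; margin 1.1 kcal/mol. That count is mostly of cycloadditions, though, and a whole class of any kind can lie outside its margin. The 87 steps counted for this class have their median correction at +2.7 kcal/mol, and four in five of the corrections lie between +2.4 kcal/mol and +3.0 kcal/mol; this step lies inside that range. The reaction energy with zero-point energy of a further step of this class is estimated as its electronic reaction energy plus 2.7 kcal/mol, the margin being 0.3 kcal/mol (how far that range reaches from its median: at least four in five of the counted steps stay within that margin); neither margin says how accurate a reaction energy is at this level: each measures the spread of the correction. For this step the estimate by the count of molecules is -15.7 kcal/mol, the computed value -17.5 kcal/mol: 1.8 kcal/mol away, outside the count's margin of 1.1 kcal/mol. With the class's median, -20.2 kcal/mol plus 2.7 kcal/mol, the estimate for this step, -17.5 kcal/mol, meets the computed value to the tenth; the nearer estimate is the class's.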